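Take the drawing as it stands, `FC(F)(F)[C:9](/[CH:6]=[CH:7]\[CH:3]=[CH2:8])=[O:2]>>FC(F)(F)[C:9]1=[CH:6][CH:7]=[CH:3][CH2:8][O:2]1`, and look at what sits at the two atoms that end up joined. O2 is a ketone oxygen, double-bonded to C9, and C9 carries the trifluoromethyl group. C8 is a bare methylene end with two hydrogens and no substituent. The step drawn here, read from left to right, is a 6 pi electrocyclic ring closure.

The left-hand molecule, `[CH2:8]=[CH:3]/[CH:7]=[CH:6]\[C:9](=[O:2])C(F)(F)F`, is an open-chain ketone. Its carbonyl carbon C9 is also attached to a four-carbon chain, C6, C7, C3, C8, which holds two carbon-carbon double bonds, C7-C6 and C8-C3, joined through the single bond C3-C7. The double bond C7-C6 is drawn cis, which puts C9 and C3 on the same side of it. The right-hand molecule, `FC(F)(F)[C:9]1=[CH:6][CH:7]=[CH:3][CH2:8][O:2]1`, is a six-membered ring with one oxygen in it and two carbon-carbon double bonds. The one new bond on the product side is C8-O2, and it closes the ring. The three double bonds of the open chain are gone as drawn: C9-O2, C7-C6 and C8-C3 each drop to a single bond. In their place, C6-C9 and C3-C7, both single on the left, rise to double bonds.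

Throughout this class one molecule becomes another; the two reaction energies told here are taken between the reactant and the product, each at its lowest located minimum, as the product side's energy less the reactant side's; geometries, harmonic frequencies and energies are all computed at B3LYP-D3(BJ)/def2-SVP in the gas phase. This step's reaction energy is -1.6 kcal/mol in electronic energy and 0.1 kcal/mol with zero-point energy: a correction of +1.7 kcal/mol. Zero-point energy is what vibrations hold even at absolute zero; no molecule is gained or lost here, so the correction reflects stiffer or softer vibrations, not more or fewer of them. Taking every class together, over 14,077 computed steps in which one molecule becomes another, none larger than 26 non-hydrogen atoms, the corrections have their median at 0.0 kcal/mol; -0.9 kcal/mol to +1.8 kcal/mol holds four in five; so a step of no known class is estimated by its electronic reaction energy unchanged, with 1.8 kcal/mol as the margin. In this one class 178 steps are counted: median correction +1.9 kcal/mol, four fifths of them between +1.6 kcal/mol and +2.1 kcal/mol; the step told here stands inside that range. Knowing the class sharpens the estimate: add 1.9 kcal/mol to the electronic reaction energy of a further step to reach the one with zero-point energy, margin 0.3 kcal/mol, that range's farthest reach from its median; both margins are on the correction between the two kinds of energy, neither on the level's own error. Worked on this step, the rule by the count of molecules keeps -1.6 kcal/mol; computed: 0.1 kcal/mol; 1.7 kcal/mol apart, inside the count's margin of 1.8 kcal/mol. Worked with the class's median, -1.6 kcal/mol plus 1.9 kcal/mol comes to 0.3 kcal/mol, 0.2 kcal/mol from the computed 0.1 kcal/mol, inside the class's margin of 0.3 kcal/mol; here the class's rule comes nearer.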